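The first thing the forecaster thought of was a ring that could close between these two molecules. Let us put them on the board, with the labels we will use all the way through: `C[N-:3][N+:2]#[C:7]C(F)(F)F.COC(=O)C[C:1]#[CH:4]>>COC(=O)C[c:1]1[n:3](C)[n:2][c:7](C(F)(F)F)[cH:4]1`. As drawn, from left to right, this step is a 1,3-dipolar cycloaddition of a nitrile imine to an alkyne. Partner A is `C[N-:3][N+:2]#[C:7]C(F)(F)F`, which bears N2, N3 and C7, and partner B is `[CH:4]#[C:1]CC(=O)OC`, which bears C1 and C4.

Before we go on, we read the drawing slowly. C7 carries the trifluoromethyl group and N3 carries the methyl group, with N2 between them. On the other molecule, C1 carries the methylene that leads to the ester group, and C4 carries a hydrogen. Two bonds must form, C7-C4 and N3-C1. The product on the right is a five-membered ring.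

Now we follow the forecaster, who had only this drawing to go on. The forecaster reasoned that both new bonds would form in one concerted step. It reasoned that building the pyrazole would make the step strongly exothermic, so the transition state should lie on the early side. The forecaster thought that the trifluoromethyl group would make C7 the main electrophilic site. It expected C4, the terminal carbon, to be the nucleophilic end that meets C7. The forecaster concluded that C7-C4 should be the shorter contact at the transition state, and that N3-C1 would stay somewhat longer. For the height of the barrier, the forecaster argued that the trifluoromethyl group would activate the dipole, while the alkyne would be only a modest partner. It expected an easy reaction that would still have a real barrier to cross.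

Those are the expectations on the board, so let us turn to the calculation. Between the two sides it locates a saddle point with a single imaginary frequency of 340i cm-1, and at that point the reacting atoms form a ring of five atoms. The path has a single stage.

How high is this saddle point, and how far down do the products lie? We need a convention for that: what follows is electronic energy at ωB97M-V/def2-TZVP on geometries from B3LYP-D3(BJ)/def2-SVP in the gas phase, with each barrier counted from the separated molecules, wherever nothing else is named. For the whole step we have a -120.4 kcal/mol reaction energy in electronic energy between the separate, relaxed molecules of the two sides at ωB97M-V/def2-TZVP//B3LYP-D3(BJ)/def2-SVP in the gas phase. Now the climb itself. With the saddle point and the minima on both sides kept as optimised at B3LYP-D3(BJ)/def2-SVP, the barrier in electronic energy above the separated molecules in the gas phase comes to 6.7 kcal/mol at B3LYP/6-31G(d), 4.1 kcal/mol at ωB97X-D/def2-SVP and 6.1 kcal/mol at ωB97M-V/def2-TZVP. The blind forecast of 9.0 kcal/mol for the barrier in electronic energy above the separated molecules at ωB97M-V/def2-TZVP//B3LYP-D3(BJ)/def2-SVP in the gas phase lies 2.9 kcal/mol over the calculated value.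

Next we go to the geometry, and we take the carbon end. The optimised saddle point has C7-C4 measuring 2.21 Å at the transition state, and the finished ring has C7-C4 measuring 1.41 Å at the product end of the path. The blind forecast of 2.20 Å for C7-C4 at the transition state is 0.01 Å shorter than the calculated value and counts as a hit.

Then we move across the ring to the nitrogen end. Here the saddle point has N3-C1 measuring 2.65 Å, and the finished ring has N3-C1 measuring 1.37 Å at the product end of the path. The blind forecast of 2.50 Å for N3-C1 at the transition state is 0.15 Å shorter than the calculated value and counts as a hit.

What about the electrons? For the rest of the discussion, the charges are IAO charges and the bond orders are of Wiberg's kind, in the IAO basis, at B3LYP-D3(BJ)/def2-SVP. We ask which way charge moves at the saddle point. Partner B has given up 0.04 e of charge at the transition state, and partner A has taken up 0.04 e of charge at the transition state. Beside that we can write the frontier orbitals of the separate molecules: the gap from the HOMO of partner B to the LUMO of partner A at B3LYP-D3(BJ)/def2-SVP, 5.8 eV, is smaller than the gap from the HOMO of partner A to the LUMO of partner B at B3LYP-D3(BJ)/def2-SVP, 7.0 eV.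

Let us look at the motion across the saddle point. Of the stretching of the two forming bonds in the imaginary mode, C7-C4 makes up 83%. Along the path C7-C4 changes before N3-C1.

One question remains on the board: how far along the path does the saddle point stand? The two forming bonds carry a bond order of 0.25 for C7-C4 at the transition state and a bond order of 0.13 for N3-C1. C7-C4 stands at 19% of its change in bond order, and N3-C1 stands at 11% of its change in bond order. The two forming bonds have made 15% of their change in bond order on average. The blind forecast that the transition state would be early holds: the saddle point is early.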